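`N[C:5](=[O:4])[C:3](N)=[C:1](O)O`

Amino groups sit on C5 and C3 and two hydroxyl groups on C1 in the reaction `N[C:5](=[O:4])[C:3](N)=[C:1](O)O>>N[C:5]1=[C:3](N)[C:1](O)(O)[O:4]1`. In this step a carbon-oxygen bond forms, a carbon-carbon single bond becomes a double bond, a carbon-carbon double bond becomes a single bond and a carbon-oxygen double bond becomes a single bond; the steps of its class, steps that start from one molecule, taken from a public data set and computed anew, all share this pattern of bonds between the same elements. The class takes in which changing bonds share an atom and leaves out all else in a structure; in size the members go up to 9 non-hydrogen atoms. The reactant `N[C:5](=[O:4])[C:3](N)=[C:1](O)O` is an open chain of three carbon atoms. At one end, C5 is the carbonyl carbon of an amide, double-bonded to O4 and joined by a single bond to C3. C3, in the middle, carries the second amino group and is double-bonded to C1, the other end of the chain, which holds both hydroxyl groups. The two double bonds, C5-O4 and C1-C3, stand on either side of the single bond C5-C3. The carbonyl oxygen O4 is the atom that bonds to C1, and C1-O4 is the one bond that forms. C1-C3 drops to a single bond, C5-O4 drops to a single bond, and C5-C3 rises to a double bond. At the saddle point the reacting atoms C1, C3, C5 and O4 form a ring of four atoms. The product `N[C:5]1=[C:3](N)[C:1](O)(O)[O:4]1` contains a new four-membered ring with one oxygen in it, and its double bond joins the two carbons that carry the amino groups. O4 is now a ring oxygen with single bonds to C5 and C1, and C1 is a saturated ring carbon bearing both hydroxyl groups. The geometries come from B3LYP-D3(BJ)/def2-SVP; the barriers, electronic energies in the gas phase, count from the minimum at the reactant end of the path. This step's barrier is 56.9 kcal/mol at M06-2X/def2-TZVP and 54.0 kcal/mol at ωB97M-V/def2-TZVP: it moves by -2.9 kcal/mol. The class's own record, 123 steps computed alike: a median move of -2.5 kcal/mol, eight of ten from -3.0 kcal/mol to -2.0 kcal/mol: this step lies inside that span. The barrier at ωB97M-V/def2-TZVP of a next step computed alike is estimated by its barrier at M06-2X/def2-TZVP with the class's median added, give or take 0.5 kcal/mol: eight of ten or more of the counted steps lay inside. If nothing is added, this step's barrier at M06-2X/def2-TZVP is 2.9 kcal/mol off the one at ωB97M-V/def2-TZVP; the sum with the median, 54.4 kcal/mol, is 0.4 kcal/mol off, within the allowance. This step is one of the 123 steps counted.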